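What happens to the allyl ether in this step, and how high is the climb?

Let us take it slowly and begin with the drawing, which is all you need at the start. Here is the step: `c1ccc(-[c:4]2[cH:2][cH:3][c:9]([O:10][CH2:8][CH:11]=[CH2:7])[cH:13][cH:5]2)cc1>>c1ccc([C:4]2=[CH:2][C@@H:3]([CH2:7][CH:11]=[CH2:8])[C:9](=[O:10])[CH:13]=[CH:5]2)cc1`. In the reactant, ring carbon C9 carries O10, and O10 carries the allyl chain of C8, C11 and C7, with the double bond between C11 and C7. C3 and C13 flank C9, and C3 bears a hydrogen. Across the ring from C9 sits C4, which carries a phenyl group. As drawn, from left to right, this step is a Claisen-type [3,3]-sigmatropic rearrangement of an allyl vinyl or allyl aryl ether, sulfide or amine.

As drawn, one bond forms and one breaks: C3-C7 forms and O10-C8 breaks. Read the right-hand side and you also see that C9-O10 rises to a double bond, C8-C11 rises to a double bond, and C11-C7 drops to a single bond. The calculation follows a chair transition state, in which six of the labelled atoms form a ring.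

Before any numbers, hear how a forecaster would reason from these structures. The forecaster reasoned that the ring must give up its benzene-like bonding on the way to the product. The forecaster expected a barrier set by that loss and eased in part by the cyclic delocalized transition state; the phenyl group on C4 should lower it only slightly. The forecaster reasoned that O10-C8 would stretch first and C3-C7 would trail, since loosening O10-C8 should cost little until C3 starts to pyramidalize. The forecaster judged that the transition state would be late, because a ring losing that bonding should look more like the product than the ether. The forecaster concluded that the path would run in one stage.

Two conventions come next. Energies are given in electronic energy at B3LYP-D3(BJ)/def2-SVP in the gas phase and a barrier is counted from the minimum at the reactant end of the path, unless something else is named. The bond orders are of Wiberg's kind, in the IAO basis and the charges are IAO charges.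

Now keep your eye on C3-C7 and O10-C8. Once 4% of the stretch of the path in which the bonds change lies behind, the electronic energy at B3LYP-D3(BJ)/def2-SVP in the gas phase has come to 12.9 kcal/mol above the minimum at the reactant end of the path; C3-C7 measures 2.61 Å (bond order 0.04), O10-C8 measures 1.50 Å (0.87).

Where does the transition state lie? The transition state comes at 54% of the stretch of the path in which the bonds change. The blind forecast that the transition state would be late does not hold: early or late is judged here by the bond orders: on average the two forming and breaking bonds have come 55% of their way at the transition state (early under 40%, late over 60%), which makes it central; the place on the way, in per cent of the stretch, is a second measure. At the transition state, C3-C7 is less advanced than O10-C8.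

Do O10-C8 and C3-C7 change together or one after the other? The blind forecast that O10-C8 would change before C3-C7 along the path holds: along the path O10-C8 changes before C3-C7. O10-C8 reaches half of its change at 39% of the stretch of the path in which the bonds change, and C3-C7 reaches half of its change at 62% of that stretch. The blind forecast that the path would run in one stage holds: the path has a single stage.

How high is the climb? The calculation gives a 39.8 kcal/mol barrier at ωB97M-V/def2-TZVP//B3LYP-D3(BJ)/def2-SVP in the gas phase, in electronic energy, above the minimum at the reactant end of the path. Beside it stands a 33.8 kcal/mol barrier at B3LYP-D3(BJ)/def2-SVP in the gas phase, in electronic energy, above the minimum at the reactant end of the path. The blind forecast of 32.0 kcal/mol for the barrier in electronic energy above the minimum at the reactant end of the path at B3LYP-D3(BJ)/def2-SVP in the gas phase came out 1.8 kcal/mol too low, which counts as a hit.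

Look at C3-C7 and O10-C8 once more. Once 100% of the stretch of the path in which the bonds change lies behind, the electronic energy at B3LYP-D3(BJ)/def2-SVP in the gas phase has come to 19.1 kcal/mol above the minimum at the reactant end of the path; C3-C7 measures 1.64 Å (bond order 0.87), O10-C8 measures 2.53 Å (0.04). At 100% of that stretch the path is not yet at its end: the energy there lies 6.6 kcal/mol above the minimum at the product end of the path. The step carries a reaction energy of 12.5 kcal/mol at B3LYP-D3(BJ)/def2-SVP in the gas phase, in electronic energy, between the minima at the two ends of the path.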